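Bonds first, with the whole step drawn out here: `C[C@H]1Cc2nc(N[C@H]3CC[C@H](C)CC3)ncc2[C:4](=[O:5])C1.[RuH:3]<-1<-2<-3<-4<-5<-6([O]CC[NH:6]1C)<-[cH]1[cH]6[cH]2[cH]5[cH]4[cH]13>>C[C@H]1Cc2nc(N[C@H]3CC[C@H](C)CC3)ncc2[C@@H:4]([OH:5])C1.[Ru:3]<-1<-2<-3<-4<-56(<-[cH]7[cH]5[cH]1[cH]2[cH]3[cH]74)[N:6](CC[O]6)C`. By the drawing, C4-H3 and O5-H6 form while Ru3-H3 and N6-H6 break. What happens here is the reduction of a carbonyl group by a ruthenium hydride and the amine bound beside it. At the start Ru3 bears benzene and an amino alkoxide. The origin of both geometries and energies is OrbMol v2, a neural network potential. An arrow marks a ligand atom that lends electrons to the metal, and neighbouring carbons with arrows are held side-on as one unit. At the start and at the end the two molecules lie together as one complex. This is a single step of the cycle, from a complex treated as already formed. On the ketone side, C4 sits in a carbocycle fused to a pyrimidine ring, and that pyrimidine carries a methylcyclohexylamino group. On the metal side, N6 carries a methyl group and H6, an ethane bridge ties N6 to the alkoxide oxygen, and H3 sits on Ru3. The two travellers to follow are H6 and H3. The aromatic ring on C4 faces the ring ligand of Ru3, and the opposite arrangement was not computed.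

The forecaster saw the structures, the type of step, the method and a remark on the start, and no number. The forecaster judged that the alkoxide oxygen, a strong donor, left the hydride H3 rich and ready to go, and it reasoned that Ru3 was a good partner for a cyclic, outer-sphere transfer. It took the ketone as activated, reasoning that the electron-poor diazine ring on C4 pulled density from the carbonyl and stabilised incoming charge on O5, and it expected a modest attractive contact between that ring and benzene. It expected the start to be a hydrogen-bonded encounter minimum with H6 already held against O5, which it thought deepened the barrier slightly. It predicted one concerted but asynchronous saddle point, with the hydride well ahead of the proton and H6 still largely on N6. With an activated acceptor, it judged the saddle fairly early to middling, with C4-H3 still long and Ru3-H3 only moderately stretched, and it settled on a modest barrier. For the end, it reasoned that an unsaturated amido metal centre, helped by nitrogen donation and likely a retained hydrogen bond, paired with the alcohol, and that the new carbon-hydrogen bond nearly offset the lost metal-hydride bond, which led it to a slightly uphill step.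

Now the calculation, geometry first. At the transition state the hydride lies nearer to carbon than to the metal but still bridges both, and the proton is on the move. C4-H3 measures 1.22 Å at the saddle point, and the guess for C4-H3 at the transition state, 1.60 Å, was 0.38 Å too long. Ru3-H3 is 2.00 Å in the transition structure, and for Ru3-H3 at the saddle point the guess was 1.72 Å, 0.28 Å too short. Following the proton, O5-H6 is 1.35 Å in the transition structure, and N6-H6 is 1.15 Å in the transition state. Among the framework bonds, Ru3-N6 is 2.10 Å in the transition state, and at the saddle point O5-C4 measures 1.33 Å. Around the moving hydrogens, the angle Ru3-H3-C4 measures 147° at the saddle, and the angle N6-H6-O5 measures 172° at the saddle. No bond lengths are given for the start and the end, as too few were checked. The path runs through to the alcohol, and it is less sure that no ion pair, with the hydride alone moved, lies on the way behind a saddle point of its own.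

Energies next. OrbMol v2 approximates ωB97M-V/def2-TZVPD; a small network trained at this level on like steps corrected the electronic energies. Electronic energies hold no zero-point energy, while a hydrogen moves in this step. The zero is the starting form, in gas-phase electronic energy. The step climbs a 20.8 kcal/mol barrier. A single conformer and arrangement of the partners was followed, and a lower one is not ruled out. The guess for the barrier, 8.0 kcal/mol, lay 12.8 kcal/mol too low. The second minimum sits 8.3 kcal/mol above the first, and the alcohol complex faces a barrier of 12.5 kcal/mol for the way back. The guess of 3.0 kcal/mol for the end minus the start was 5.3 kcal/mol too low.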